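Here is today's case; read it from left to right: `C[CH:9](C)[C:8](C)(C)[NH:4][CH3:3]>>C[C-:8](C)[NH+:4]=[CH2:3].C[CH2:9]C`. Seeing these structures, the forecaster thought of one concerted fragmentation of the retro-ene type.

Before we follow that thought, keep your pencil on the drawing. N4 carries the methyl carbon C3 and the carbon C8, and C8 bears two methyl groups and the isopropyl carbon C9. H3 starts on C3 and ends on C9. C9-H3 forms, while C8-C9 and C3-H3 break. On the right you find propane and a second fragment with a positive charge on N4, a negative charge on C8 and a double bond from N4 to C3.

What would such a step cost? The forecaster reasoned that nothing in the molecule would assist it. The negative charge on C8 was expected to have only the positive nitrogen beside it for support, and the two methyl groups there were thought to make matters slightly worse. The forecaster judged that breaking C3-H3 would be costly, since that hydrogen would come from a plain methyl carbon. The forecaster reasoned that the new double bond to nitrogen would repay that cost and little more. The isopropyl carbon should be a mediocre acceptor of the hydrogen, in the forecaster's view. The forecaster concluded that a neutral alkane plus a high-energy dipole should make the step strongly endothermic. It also pictured a bent hydrogen transfer, less comfortable than a normal retro-ene arrangement would be. Both factors were thought to drive the barrier up, and they should also shift the transition state toward the product side. The forecaster expected C8-C9 to be substantially broken at that point, and it expected a fairly short C9-H3. The forecaster concluded that the transition state would be late.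

Now put the pencil down and open the calculation. You get the numbers one at a time, each with its verdict beside it. What follows is electronic energy at M06-2X/def2-TZVP on geometries from B3LYP-D3(BJ)/def2-SVP in the gas phase wherever nothing else is named, with each barrier counted from the minimum at the reactant end of the path. What does the whole step cost? The computed step comes to a 42.0 kcal/mol reaction energy in electronic energy between the minima at the two ends of the path at M06-2X/def2-TZVP//B3LYP-D3(BJ)/def2-SVP in the gas phase. And how high is the climb on the way there? The barrier in electronic energy above the minimum at the reactant end of the path in the gas phase, always with the saddle point and the minima on both sides as optimised at B3LYP-D3(BJ)/def2-SVP, comes to 70.3 kcal/mol at B3LYP-D3(BJ)/def2-SVP, 79.8 kcal/mol at ωB97M-V/def2-TZVP and 79.3 kcal/mol at M06-2X/def2-TZVP. The blind forecast of 78.0 kcal/mol for the barrier in electronic energy above the minimum at the reactant end of the path at M06-2X/def2-TZVP//B3LYP-D3(BJ)/def2-SVP in the gas phase came out 1.3 kcal/mol too low, which counts as a hit.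

What sort of stationary point sits at the top of that climb? The optimised structure has a single imaginary frequency of 1247i cm-1. Where does H3 finish? The path closes on C9-H3 at 1.10 Å at the product end of the path. Along the way the calculation reaches C9-H3 at 1.48 Å at the transition state. The forecast of 1.35 Å for C9-H3 came out 0.13 Å too short.

Turn now to the link in the carbon skeleton. Beside C8-C9 at 1.58 Å at the reactant end of the path stands C8-C9 at 2.61 Å at the transition state. On this carbon-carbon distance, the forecast of 2.25 Å for C8-C9 came out 0.36 Å too short. The old bond of the migrating hydrogen remains. There you see C3-H3 at 1.11 Å at the reactant end of the path and then C3-H3 at 1.34 Å at the transition state.

And what moves in the imaginary mode? C9-H3 makes up 55% of the stretching of the three forming and breaking bonds in the imaginary mode, and C3-H3 makes up 45% of the stretching of the three forming and breaking bonds in the imaginary mode. C8-C9 makes up 0% of the stretching of the three forming and breaking bonds in the imaginary mode. Along the path C9-H3 and C3-H3 change together.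

Bond orders are Wiberg bond orders in the IAO basis and charges are IAO charges, at B3LYP-D3(BJ)/def2-SVP. Follow the travelling atom and its destination. H3 shows a charge of 0.09 e on H3 at the reactant end of the path and a charge of 0.13 e on H3 at the transition state. Its new partner shows a charge of -0.10 e on C9 at the reactant end of the path and a charge of -0.27 e on C9 at the transition state.

Now the bonds themselves, with C9-H3 with a bond order of 0.41, C8-C9 with a bond order of 0.29 and C3-H3 with a bond order of 0.54. Alongside them stands C8-N4 with a bond order of 1.35. The bond order of C8-C9 at the transition state, 0.29, is smaller than that of C3-H3, 0.54.

How far has each bond come, then? C9-H3 has made 44% of its change in bond order at the transition state, and C8-C9 has made 69% of its change in bond order. C3-H3 has made 43% of its change in bond order, and C8-C9 is further along than C3-H3 at the transition state. The same bonds give a synchronicity of 0.83 at the transition state. The three forming and breaking bonds have made 52% of their change in bond order on average at the transition state. The blind forecast that the transition state would be late does not hold: this is a central transition state.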